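The bonds that have to be made and broken are read from the labelled atoms of `CC(=O)N(C)[C@@]1(C)C[C@:4]2(C)[N:1]=[N:5][C@H:2]1[N:9]=[N:7]2>>CC(=O)N(C)[C@@]1(C)C[C:4](C)=[N:1][N:5]=[CH:2]1.[N:9]#[N:7]`. The step drawn here, read from left to right, is a retro-Diels-Alder loss of dinitrogen from the bridged adduct of an azine and an alkene or allene. Two bonds break, C4-N7 and N9-C2, and both tie the N7-N9 unit to the carbon skeleton. The drawing joins no pair of atoms that were unbonded on the left; every other change is a change of order between atoms already joined. The reactant is one bicyclic molecule with C4 and C2 as its bridgehead carbons. Three bridges of two atoms each run between them: the azo unit of N1 and N5, the azo unit of N7 and N9, and a carbon bridge made of a methylene group bonded to C4 and a quaternary carbon bonded to C2. The right side holds two molecules. One is a single six-membered ring with two adjacent nitrogens in it, and the other is dinitrogen. In the ring product, C4-N1 rises to a double bond and C2-N5 rises to a double bond, while N5-N1 drops to a single bond. In the departing molecule, N7-N9 rises to a triple bond. C4 and C2 are drawn with a set configuration on the left, and on the right each is a doubly bonded carbon with its configuration mark gone. C4 bears a methyl group and C2 bears a hydrogen. The quaternary carbon next to C2 bears a methyl group and an amide nitrogen, and that nitrogen carries a methyl group and an acetyl group.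

Everything here is at B3LYP-D3(BJ)/def2-SVP in the gas phase, the geometries and harmonic frequencies too; both reaction energies are taken between the separate, relaxed molecules of the two sides, the reactant side's energy being taken off the product side's; throughout this class one molecule becomes two; free energies are for ideal gases at 298.15 K, each species at 1 atm. This step has an electronic reaction energy of -34.0 kcal/mol; in free energy it stands at -49.7 kcal/mol: a correction of -15.7 kcal/mol. By itself the entropy term is -13.4 kcal/mol: each of the two products has translation and rotation of its own, where the one reactant had a single share; beside the entropy term stands -2.3 kcal/mol of zero-point energy and thermal enthalpy. Across all classes, over 8,144 computed steps in which one molecule becomes two (none larger than 24 non-hydrogen atoms), -15.1 kcal/mol is the median correction, and from -17.1 kcal/mol to -13.3 kcal/mol lie four in five; for a similar step of a class not counted here: take 15.1 kcal/mol off its electronic reaction energy; margin 2.0 kcal/mol. That margin comes from the steps counted, most of which lose a small molecule, and does not hold for every class: many steps that split a molecule take off about 18 kcal/mol. The 538 steps counted for this class have their median correction at -15.3 kcal/mol, and four in five of the corrections lie between -15.8 kcal/mol and -14.9 kcal/mol; this step's own correction lies inside that range. For a further step of the class: take 15.3 kcal/mol off its electronic reaction energy to obtain the one in free energy; margin 0.5 kcal/mol (how far that range reaches from its median); it is the correction's spread that the margin measures: how accurate the reaction energy is at this level is another matter. On this step, by the count of molecules alone, -34.0 kcal/mol less 15.1 kcal/mol gives -49.1 kcal/mol, 0.6 kcal/mol from the computed -49.7 kcal/mol: inside the count's margin of 2.0 kcal/mol. With the class's median instead, -34.0 kcal/mol less 15.3 kcal/mol makes -49.3 kcal/mol, 0.4 kcal/mol away from the computed -49.7 kcal/mol, inside the class's margin of 0.5 kcal/mol; the nearer estimate is the class's.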